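`C[N-:9][N+:7]#[C:8]c1ccc(F)cc1.N#C/[CH:1]=[CH:2]\C#N`

Two bonds to make, C8-C1 and N9-C2, and two drawn bond orders to take down, C8-N7 and C1-C2, all in one step: `C[N-:9][N+:7]#[C:8]c1ccc(F)cc1.N#C/[CH:1]=[CH:2]\C#N>>C[N:9]1[N:7]=[C:8](c2ccc(F)cc2)[C@@H:1](C#N)[C@H:2]1C#N`. The step drawn here, read from left to right, is a 1,3-dipolar cycloaddition of a nitrile imine to an alkene. Left-hand molecule, the nitrile imine: a chain of three heavy atoms, C8, N7, N9. C8 carries a phenyl ring with fluorine para to the attachment point and is triple-bonded to N7. N7 bears the formal plus charge and has a single bond to N9. N9 bears the formal minus charge and a methyl group. C8 has no hydrogen, and N7 has no substituent beyond its two neighbours in the chain. The other molecule is an alkene with a C1-C2 double bond. C1 and C2 each carry one hydrogen and one cyano group, and the two cyano groups stand cis across the double bond as drawn. The two alkene carbons have the same pair of substituents. The two ends of the chain are the atoms that get new bonds: C8 attaches to C1 and N9 attaches to C2. C8-N7 goes from triple as drawn to double. C1-C2 drops to a single bond. The product is a five-membered ring of N9, N7, C8, C1 and C2, with both formal charges gone. N9 now has three bonds, to its methyl, N7 and C2. C8 keeps the fluorophenyl ring and has a double bond to N7 and the new single bond to C1. C1 and C2 are now saturated ring carbons, each still with its hydrogen and cyano group, and both are stereocentres. Electronic energies in the gas phase, barriers from the complex of the two partners; both levels on geometries from B3LYP-D3(BJ)/def2-SVP. The two molecules first bind to a complex that lies 4.5 kcal/mol below them at B3LYP/def2-SVP; from the separated molecules the saddle point stands at 1.0 kcal/mol: the barriers here count from the complex, where the climb starts. One caution: in a basis of this size each partner borrows the other's basis functions once the two are close, which lowers the complex and the transition state by a few kcal/mol against the separated molecules (basis-set superposition). 5.5 kcal/mol at B3LYP/def2-SVP, 3.4 kcal/mol at B3LYP-D3(BJ)/def2-SVP: this step's barrier moves by -2.1 kcal/mol between the two. The class's own record, 285 steps computed alike: a median move of -2.2 kcal/mol, eight of ten from -3.2 kcal/mol to -1.2 kcal/mol: this step lies inside that span. For a next step of this class computed alike: add the class's median to the barrier at B3LYP/def2-SVP and allow for 1.0 kcal/mol: in eight of ten or more of these steps the sum lay that near the barrier at B3LYP-D3(BJ)/def2-SVP. This step's own sum, 3.3 kcal/mol, misses its barrier at B3LYP-D3(BJ)/def2-SVP by 0.1 kcal/mol: within the allowance; with nothing added the two barriers lie 2.1 kcal/mol apart; this step is one of the 285 steps counted.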